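The reactant `C[NH:6][NH:5][CH2:7][CH2:3]C` is a hydrazine with a substituent on each nitrogen. N6 carries a methyl group and the hydrogen H6; its neighbour N5 carries a hydrogen of its own and the propyl chain, whose carbon C7 is attached to N5 and whose next carbon C3 bears the terminal methyl group. The products are `C/[N:6]=[NH+:5]\[CH2-:7]`, drawn with a formal positive charge on N5 and a formal negative charge on C7, and ethane, `C[CH3:3]`. To get from one side to the other, C7-C3 breaks, N6-H6 breaks and C3-H6 forms. The bond N5-N6 rises to a double bond as drawn. The reacting atoms H6, N6, N5, C7 and C3 form a ring of five atoms at the transition state.

What would one expect from these structures alone? The forecaster reasoned that cutting a bond between two plain methylene carbons should be costly. It reasoned further that a charge-separated product with no surrounding medium to support it would add to the cost, and that the methyl group on N6 would help only slightly. The forecaster judged the cyclic arrangement of the reacting atoms to be tighter than the one that it thought such hydrogen transfers would choose. The barrier was therefore expected to be very high. The forecaster assumed a strongly endothermic step, so the transition state was expected to lie late. On timing, the forecaster pictured the carbon-carbon bond stretching first, and it thought that the nitrogen-hydrogen bond would then lengthen and that the new carbon-hydrogen bond would be completed last. The forecaster inferred that such staggered motion would give the path two stages through one transition state.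

Two conventions are needed for the computed path. For the energies, what follows is electronic energy at B3LYP-D3(BJ)/def2-SVP in the gas phase wherever nothing else is named, with each barrier counted from the minimum at the reactant end of the path. For the bonding, bond orders are Wiberg bond orders in the IAO basis and charges are IAO charges.

The place to begin is the start of the stretch, with attention to the distance between H6 and C3 and to the state of the carbon-carbon bond: 3% into the stretch of the path in which the bonds change, the electronic energy at B3LYP-D3(BJ)/def2-SVP in the gas phase stands at 32.8 kcal/mol above the minimum at the reactant end of the path; C3-H6 is 2.07 Å long (bond order 0.02), C7-C3 is 1.98 Å long (0.88), N6-H6 is 1.02 Å long (0.89).

Next comes the top of the profile. The optimised saddle point corresponds to a barrier in electronic energy above the minimum at the reactant end of the path at B3LYP-D3(BJ)/def2-SVP in the gas phase that comes to 73.1 kcal/mol. Re-evaluating the energy on the same geometry yields a barrier in electronic energy above the minimum at the reactant end of the path at ωB97M-V/def2-TZVP//B3LYP-D3(BJ)/def2-SVP in the gas phase that comes to 79.3 kcal/mol. On the height, the blind forecast of 62.0 kcal/mol for the barrier in electronic energy above the minimum at the reactant end of the path at B3LYP-D3(BJ)/def2-SVP in the gas phase came out 11.1 kcal/mol too low.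

Where on the path does this summit stand? In the calculation, the transition state comes at 66% of the stretch of the path in which the bonds change. The blind forecast that the transition state would be late does not hold: judged by how far the bond changes have come, the transition state is central.

Beyond the summit the question is where H6 sits between its two partners, and what remains between C7 and C3: 74% into the stretch of the path in which the bonds change, the electronic energy at B3LYP-D3(BJ)/def2-SVP in the gas phase stands at 67.7 kcal/mol above the minimum at the reactant end of the path; C3-H6 is 1.23 Å long (bond order 0.69), C7-C3 is 2.53 Å long (0.18), N6-H6 is 1.47 Å long (0.26).

The relative standing of two of the bonds at the saddle point can be stated: C7-C3 is further along than N6-H6 at the transition state. As to the hydrogen transfer itself, the blind forecast that N6-H6 would change before C3-H6 along the path stays open: the calculation does not settle it. Regarding the profile as a whole, the forecast that the path would run in two stages does not hold: the path runs in one stage.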